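Seeing `c1cc(-c2cc[n:3][c:1]([N:6]=[N+:9]=[N-:5])c2)co1>>c1cc(-c2cc[n:3]3[n:5][n:9][n:6][c:1]3c2)co1`, the forecaster thought at once of the azide end N5 attacking the ring nitrogen N3. The step drawn here, read from left to right, is an azide-tetrazole ring closure.

Start with the drawing. In `[N-:5]=[N+:9]=[N:6][c:1]1cc(-c2ccoc2)cc[n:3]1` the azide stands on C1, the ring carbon bonded to N3, and a furan ring is attached to the pyridine ring two atoms along from C1. Counting from N3, the atoms of the chain run C1, N6, N9, N5, with the formal plus charge on N9 and the formal minus charge on N5. The product `c1cc(-c2cc[n:3]3[n:5][n:9][n:6][c:1]3c2)co1` has a five-membered ring fused to the six-membered one. The bond N3-N5 forms, and nothing is drawn as broken. The other two bonds to watch are C1-N6 and N9-N5.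

The forecaster reasoned that N3 and N5 would already be held close, which should make the closure easy. It pictured the lone pair of N3 pointing toward the azide. The forecaster judged that the substituents would mostly stand aside. The furan ring should push some electron density toward N3, and that should make N3 a slightly better nucleophile. The forecaster assumed that turning the azide toward N3 would be cheap, and it reasoned that this cost belonged in the barrier. The forecaster concluded with a figure for the barrier from the lowest form of the reactant. The forecaster reasoned from the single bond of the product to a length for the new bond at the transition state. The forecaster thought that the closure should release some energy. It thought that the new bond should have come only part of the way at the top of the climb. The forecaster concluded that the transition state should be early.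

Now to the calculation, and to the energies of the closure: energies are given in electronic energy at ωB97X-D/def2-TZVP//B3LYP-D3(BJ)/def2-SVP in the gas phase, unless something else is named, and a barrier is counted from the reactant at its lowest located minimum. The path has a single stage. Between the two drawn molecules the calculation has a reaction energy of -3.1 kcal/mol in electronic energy between the separate, relaxed molecules of the two sides at ωB97X-D/def2-TZVP//B3LYP-D3(BJ)/def2-SVP in the gas phase. For the climb from the azide the computed result is a 21.7 kcal/mol barrier in electronic energy above the reactant at its lowest located minimum at ωB97X-D/def2-TZVP//B3LYP-D3(BJ)/def2-SVP in the gas phase. The blind forecast of 22.0 kcal/mol for the barrier in electronic energy above the reactant at its lowest located minimum at ωB97X-D/def2-TZVP//B3LYP-D3(BJ)/def2-SVP in the gas phase lies 0.3 kcal/mol over the calculated value and counts as a hit.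

Next comes the geometry of the new ring. The finished ring has N3-N5 measuring 1.35 Å at the product end of the path. Going back along the path, the optimised structure has N3-N5 measuring 1.98 Å at the transition state. The forecast of 1.90 Å for N3-N5 is 0.08 Å shorter than the calculated value and counts as a hit.

The bonding comes next. Charges are IAO charges and bond orders are Wiberg bond orders in the IAO basis, at B3LYP-D3(BJ)/def2-SVP. Across the three changing bonds the calculation has N3-N5 with a bond order of 0.44 at the transition state, C1-N6 with a bond order of 1.18 and N9-N5 with a bond order of 2.09. The two reacting atoms start out with a charge of -0.32 e on N3 at the reactant end of the path and a charge of -0.13 e on N5. Then come a charge of -0.19 e on N3 at the transition state and a charge of -0.07 e on N5. How far has the new bond come at the top of the climb? N3-N5 has covered 37% of the way to its product bond order. The blind forecast that the transition state would be early holds: the transition state is early.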